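Question: which bonds change between the labelled atoms of this step, and what does its barrier say about a next step of its class?

The reaction as drawn is `CC(=O)[N-:8][N+:6](C)=[CH2:3].COC(=O)C[C:7]#[CH:5]>>COC(=O)C[C:7]1=[CH:5][N:8](C(C)=O)[N:6](C)[CH2:3]1`.

The step drawn here, read from left to right, is a 1,3-dipolar cycloaddition of an azomethine imine to an alkyne.

In the azomethine imine, N8 carries the negative charge and an acetyl group. N6 carries the positive charge and a methyl group, is joined to N8 by a single bond, and is double-bonded to C3, a methylene end with two hydrogens. The alkyne is terminal: C5 bears one hydrogen, and C7 bears a methylene group that links it to a methyl ester group. Two bonds form, C3-C7 and N8-C5, and C3-N6 drops to a single bond. The product `COC(=O)C[C:7]1=[CH:5][N:8](C(C)=O)[N:6](C)[CH2:3]1` has a new five-membered ring of C3, N6, N8, C5 and C7, with a double bond between C7 and C5 and the formal charges on N6 and N8 gone.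

The geometries come from B3LYP-D3(BJ)/def2-SVP; the barriers, electronic energies in the gas phase, count from the separated molecules. This step's barrier reads 11.5 kcal/mol at M06-2X/def2-TZVP and 11.1 kcal/mol at ωB97M-V/def2-TZVP, a move by -0.4 kcal/mol. The moves of 392 steps computed alike in its class have the median -1.1 kcal/mol; between -1.6 kcal/mol and -0.5 kcal/mol fall eight of ten moves: this step lies over the upper end of that span. The barrier at ωB97M-V/def2-TZVP of a next step computed alike is estimated by its barrier at M06-2X/def2-TZVP with the class's median added, give or take 0.6 kcal/mol: among the steps counted the allowance covered eight of ten or more. This step's own barriers, 11.5 kcal/mol at M06-2X/def2-TZVP and 11.1 kcal/mol at ωB97M-V/def2-TZVP, differ by 0.4 kcal/mol; after the median is added the sum, 10.4 kcal/mol, stands 0.7 kcal/mol away, outside the allowance; here the barrier at M06-2X/def2-TZVP taken as it is lies nearer than the sum. This step is one of the 392 steps counted.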